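Which groups sit on or next to the reacting atoms can be read off the drawn reaction, `c1(cccc2c1[n:9]ccc2CCc1ccccc1)O.C[CH2:3][Br:7]>>c1ccc(O)c2c1c(CCc1ccccc1)cc[n+:9]2[CH2:3]C.[Br-:7]`. In the substrate, N9 is a ring nitrogen bearing no substituent. One of its neighbours is a ring-fusion carbon, and the adjacent carbon of the other ring bears the hydroxyl group, while the phenylethyl chain stands on the ring of N9. In the bromoethane, C3 is a methylene carbon between a methyl group and Br7. In the product, N9 carries the ethyl group and a formal positive charge, and Br7 is a bromide ion. The N9-C3 bond forms and the C3-Br7 bond breaks in the same step.

As drawn, the step is an SN2 attack on an alkyl halide by a pyridine-type ring nitrogen.

How high is the barrier of this step? Does the answer change with the kind of energy quoted, and with the zero of the count?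

The scale is gas-phase electronic energy, from the isolated molecules, unless noted. The origin of both energies and geometries is OrbMol v2, a neural network potential. This step has a barrier of 37.8 kcal/mol, in electronic energy, above the separated molecules. The barrier is that of one starting conformer.

Now the kind of energy. The treatment of low modes after Grimme gives each vibration an entropy between that of a harmonic oscillator and that of a free rotor, closer to the rotor the softer the vibration, while zero-point energy and enthalpy stay harmonic. Free energy (298 K, 1 atm, low modes treated after Grimme) in place of electronic energy raises the barrier from the separated molecules by 13.4 kcal/mol. The step then has a barrier of 51.2 kcal/mol, in free energy, above the separated molecules.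

Now the zero of the count, for which two partners offer a choice: the molecules apart, or the pair that they form. For the pair, the calculation places a barrier of 45.0 kcal/mol, in electronic energy, above the complex of the two partners. The electronic barrier is 7.2 kcal/mol higher from the complex of the two partners than from the isolated molecules. Beside this number stands a barrier of 45.3 kcal/mol, in free energy, above the two partners' complex. The potential aims to copy ωB97M-V/def2-TZVPD.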